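Notes to self, groups at the reacting atoms straight off the drawing: `CC(C)=[C:6]1[O:1][C:9](=O)[C@@H:7]1c1ncco1>>CC(C)=[C:6]=[CH:7]c1ncco1.O=[C:9]=[O:1]`.

The step drawn here, read from left to right, is a loss of carbon dioxide from a 4-alkylidene beta-lactone to an allene.

C7 carries one hydrogen and an oxazole ring, attached through the oxazole carbon that lies between its nitrogen and its oxygen, and the drawing gives C7 a defined configuration. C6 is doubly bonded to a carbon outside the ring that bears two methyl groups. C9 is the lactone carbonyl carbon, with its second oxygen outside the ring. The left side is one molecule, and it holds a four-membered ring of one oxygen and three carbons. Inside that ring, O1 links C6 to C9, and C7 also links C6 to C9. The right side is two molecules. One is the allene, a chain of three carbons: the dimethyl carbon, then C6 in the centre, then C7 with its hydrogen and oxazole ring. The other is carbon dioxide, made up of C9, O1 and the carbonyl oxygen. C7-C9 breaks and O1-C6 breaks. C7-C6 rises to a double bond, and C9-O1 rises to a double bond.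

Each reaction energy is taken between the separate, relaxed molecules of the two sides; both levels are run on one set of geometries, from B3LYP-D3(BJ)/def2-SVP; all energies are electronic energies in the gas phase.

For this step the calculation gives a reaction energy of -4.6 kcal/mol at M06-2X/def2-TZVP and of -2.1 kcal/mol at ωB97M-V/def2-TZVP; the shift is +2.5 kcal/mol.

Within the class, over 60 counted steps, the median shift is +1.5 kcal/mol, with eight of ten between +1.3 kcal/mol and +2.1 kcal/mol; among those counted, this step lies over that span.

For a further step in this class, add 1.5 kcal/mol to the value at M06-2X/def2-TZVP, and the result estimates that step's reaction energy at ωB97M-V/def2-TZVP, with a margin of 0.6 kcal/mol, that span's farthest reach from its median; what the margin covers is the shift's spread among the counted steps, not the error of either level.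

This step by the rule: -4.6 kcal/mol plus 1.5 kcal/mol comes to -3.1 kcal/mol; the value computed at ωB97M-V/def2-TZVP is -2.1 kcal/mol, 1.0 kcal/mol away, outside the margin.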